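How high is the barrier of this step, when one saddle point seems to come with so many numbers?

Start with the drawing: `CC(C)/[CH:2]=[S+:5]/[O-:1].C[C:9](c1ncco1)=[CH2:7]>>CC(C)[C@H:2]1[S:5][O:1][CH2:7][C@:9]1(C)c1ncco1`. C2 carries an isopropyl group and is joined to S5, which bears O1. On the other partner, C9 carries a methyl group and an oxazole ring, while C7 is a methylene end. C2-C9 and O1-C7 are the new bonds. C2-S5 and C9-C7 each drop to a single bond. The drawn product has a five-membered ring.

The step drawn here, read from left to right, is a 1,3-dipolar cycloaddition of a sulfine (a thiocarbonyl oxide) to an alkene.

The forecaster judged the main penalty to be the meeting of the isopropyl-bearing C2 with C9 and its two substituents. The forecaster reasoned that the alkene would give up some conjugation with the oxazole ring. For the reaction energy, the forecaster reasoned that trading two pi bonds for two sigma bonds should run strongly downhill. It also expected the weak carbon-sulfur pi bond and the sulfur-oxygen linkage of the product ring to temper that, but it was mistaken about the pi bond: that bond is broken here, so its weakness makes the step more downhill.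

Now let us fix what we count. The level is ωB97M-V/def2-TZVP//B3LYP-D3(BJ)/def2-SVP in the gas phase and the energies are given in electronic energy, unless something else is named; a barrier is counted from the separated molecules. This step's numbers are for its endo transition state, which lies above the exo one. Endo and exo go by the alkene's methyl group here, and not by its aryl group.

The calculation finds a barrier of 19.6 kcal/mol in electronic energy above the separated molecules at ωB97M-V/def2-TZVP//B3LYP-D3(BJ)/def2-SVP in the gas phase. As to that height, the blind forecast of 19.0 kcal/mol for the barrier in electronic energy above the separated molecules at ωB97M-V/def2-TZVP//B3LYP-D3(BJ)/def2-SVP in the gas phase was 0.6 kcal/mol too low, which counts as a hit.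

This is only the first kind of energy. With zero-point energy included, the same saddle point stands at a barrier of 21.0 kcal/mol in electronic energy with zero-point energy above the separated molecules at ωB97M-V/def2-TZVP//B3LYP-D3(BJ)/def2-SVP in the gas phase. Enthalpy comes next, with a barrier of 20.5 kcal/mol in enthalpy above the separated molecules at ωB97M-V/def2-TZVP//B3LYP-D3(BJ)/def2-SVP in the gas phase. The step to free energy brings a barrier of 34.7 kcal/mol in free energy (harmonic, 1 atm) above the separated molecules at ωB97M-V/def2-TZVP//B3LYP-D3(BJ)/def2-SVP in the gas phase. Treating the low modes after Grimme leads to a barrier of 35.4 kcal/mol in free energy (low modes after Grimme, 1 atm) above the separated molecules at ωB97M-V/def2-TZVP//B3LYP-D3(BJ)/def2-SVP in the gas phase.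

The standard state of a free energy among dissolved molecules is the reference concentration at which every species is counted, a fixed molarity in place of a fixed gas pressure. Changing to that reference leads to a barrier of 32.8 kcal/mol in free energy (harmonic, 1 M) above the separated molecules at ωB97M-V/def2-TZVP//B3LYP-D3(BJ)/def2-SVP in the gas phase. Its counterpart is a barrier of 33.5 kcal/mol in free energy (low modes after Grimme, 1 M) above the separated molecules at ωB97M-V/def2-TZVP//B3LYP-D3(BJ)/def2-SVP in the gas phase.

Turning to the level of theory, keeping the structures of the saddle point and of the minima on both sides as B3LYP-D3(BJ)/def2-SVP gave them, the barrier in electronic energy above the separated molecules in the gas phase is 7.4 kcal/mol at B3LYP-D3(BJ)/def2-SVP, 20.7 kcal/mol at B3LYP/6-31G(d), 10.9 kcal/mol at M06-2X/6-31G(d), 16.4 kcal/mol at PBE0-D3(BJ)/def2-TZVP and 19.6 kcal/mol at ωB97M-V/def2-TZVP. Each of the other levels can be read against the one that built the geometries. Set against B3LYP-D3(BJ)/def2-SVP, B3LYP/6-31G(d)//B3LYP-D3(BJ)/def2-SVP raises the barrier, counted from the separated molecules, by 13.3 kcal/mol, both in electronic energy in the gas phase. Likewise, set against B3LYP-D3(BJ)/def2-SVP, M06-2X/6-31G(d)//B3LYP-D3(BJ)/def2-SVP raises the barrier, counted from the separated molecules, by 3.5 kcal/mol, both in electronic energy in the gas phase. In the same way, set against B3LYP-D3(BJ)/def2-SVP, PBE0-D3(BJ)/def2-TZVP//B3LYP-D3(BJ)/def2-SVP raises the barrier, counted from the separated molecules, by 9.0 kcal/mol, both in electronic energy in the gas phase.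

Last comes where the step leads. The path ends with a -21.9 kcal/mol reaction energy in electronic energy between the minima at the two ends of the path at ωB97M-V/def2-TZVP//B3LYP-D3(BJ)/def2-SVP in the gas phase. The geometry's own level records a -25.3 kcal/mol reaction energy in electronic energy between the minima at the two ends of the path at B3LYP-D3(BJ)/def2-SVP in the gas phase. The separate molecules show a -31.6 kcal/mol reaction energy in electronic energy between the separate, relaxed molecules of the two sides at ωB97M-V/def2-TZVP//B3LYP-D3(BJ)/def2-SVP in the gas phase. The blind forecast of -22.0 kcal/mol for the reaction energy in electronic energy between the separate, relaxed molecules of the two sides at ωB97M-V/def2-TZVP//B3LYP-D3(BJ)/def2-SVP in the gas phase was 9.6 kcal/mol too high.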